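Question: in the step `ClC=[C:2]=[O:9].CC[C:3](C)=[C:1]=O>>CC[C@:3]1(C)/[C:2](=C/Cl)[O:9][C:1]1=O`, which bonds change between which atoms, and where does this step stand in its class?

`ClC=[C:2]=[O:9]` is a ketene with a chlorine and a hydrogen on its terminal carbon, the neighbour of C2, and C2 is doubly bonded to O9. `CC[C:3](C)=[C:1]=O` is a ketene with an ethyl group and a methyl group on C3, and C3 is doubly bonded to C1, which bears a doubly bonded oxygen. The product side is the single molecule `CC[C@:3]1(C)/[C:2](=C/Cl)[O:9][C:1]1=O`. The step drawn here, read from left to right, is a [2+2] cycloaddition of two ketenes to a 4-alkylidene beta-lactone (the diketene type).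

The product holds a four-membered ring of three carbons and one oxygen. Two bonds form: C3-C2 joins the carbon with the ethyl and methyl groups to the central carbon of the chlorine-bearing ketene, and C1-O9 joins the central carbon of the ketene with the ethyl group to the oxygen of the chlorine-bearing ketene. C3-C1 drops to a single bond, and C2-O9 drops to a single bond. C3 now bears the ethyl group, the methyl group, C2 and C1, four different groups, and the drawing gives it one configuration. C2 carries a double bond outside the ring to the carbon with the chlorine, drawn with one alkene geometry. C1 carries its double bond to oxygen outside the ring, and O9 stands between C1 and C2.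

Reaction energies are differences between the separate, relaxed molecules of the two sides; the energies are electronic, in the gas phase; both levels are run on one set of geometries, from B3LYP-D3(BJ)/def2-SVP. At B3LYP-D3(BJ)/def2-SVP this step's reaction energy is -38.2 kcal/mol; at B3LYP-D3(BJ)/def2-TZVP it is -32.1 kcal/mol: a shift of +6.1 kcal/mol. Among the 134 steps counted for this class, the shift has its median at +6.4 kcal/mol; +5.9 kcal/mol to +7.2 kcal/mol holds eight of ten; this step is among those counted and lies inside that span. Given a further step of the class, its reaction energy at B3LYP-D3(BJ)/def2-SVP plus 6.4 kcal/mol stands for the one at B3LYP-D3(BJ)/def2-TZVP, allowing 0.8 kcal/mol, that span's farthest reach from its median; what the margin covers is the shift's spread among the counted steps, not the error of either level. On this step: -38.2 kcal/mol plus 6.4 kcal/mol gives -31.8 kcal/mol, against -32.1 kcal/mol at B3LYP-D3(BJ)/def2-TZVP; 0.3 kcal/mol apart, inside the margin. B3LYP-D3(BJ)/def2-TZVP puts this step's reaction energy too high: on the same geometries ωB97M-V/def2-TZVP gives -39.4 kcal/mol.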